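Start with the bonds in `[CH2:3]=[O+:7][O-:4].Cc1ccc([CH:1]=[CH2:9])cc1>>Cc1ccc([C@@H:1]2[O:4][O:7][CH2:3][CH2:9]2)cc1`: C3-C9 and O4-C1 are new bonds, C3-O7 drops to a single bond, and C9-C1 drops to a single bond. The step drawn here, read from left to right, is a 1,3-dipolar cycloaddition of a carbonyl oxide to an alkene. The carbonyl oxide `[CH2:3]=[O+:7][O-:4]` is a chain of three atoms: C3, a methylene end, is double-bonded to O7, which carries a formal positive charge, and O7 is joined to O4, which carries a formal negative charge. The alkene `[CH2:9]=[CH:1]c1ccc(C)cc1` is a benzene ring with a methyl group and, opposite it on the ring, a vinyl group. C1 is the vinyl carbon attached to the ring, and C9 is the methylene end of the vinyl group. The product `Cc1ccc([C@H:1]2[CH2:9][CH2:3][O:7][O:4]2)cc1` is a five-membered ring reading C1, O4, O7, C3, C9, and neither oxygen carries a formal charge in it. C1 carries four different groups: the benzene ring, one hydrogen, O4 and C9. The product is drawn as one configuration at this stereocentre. One set of geometries, optimised at B3LYP-D3(BJ)/def2-SVP, serves both levels; each reaction energy is taken between the separate, relaxed molecules of the two sides; the energies are electronic, in the gas phase. At B3LYP-D3(BJ)/def2-SVP this step's reaction energy is -65.6 kcal/mol; at ωB97M-V/def2-TZVP it is -69.9 kcal/mol; that is a shift of -4.3 kcal/mol. In this class, with 241 steps counted, the same change of level shifts the reaction energy by -4.2 kcal/mol in the median, by -5.1 kcal/mol to -3.0 kcal/mol in eight of ten; this step, one of those counted, lies inside that span. With a further step of this class in hand, the class's rule gives its reaction energy at ωB97M-V/def2-TZVP as the one at B3LYP-D3(BJ)/def2-SVP less 4.2 kcal/mol, allowing 1.2 kcal/mol, that span's farthest reach from its median; what the margin covers is the shift's spread among the counted steps, not the error of either level. This step by the rule: -65.6 kcal/mol less 4.2 kcal/mol comes to -69.8 kcal/mol, where ωB97M-V/def2-TZVP gives -69.9 kcal/mol; 0.1 kcal/mol apart, inside the margin.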